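Bonds to make and break, by atom label, start from the drawing: `COc1ccc([C:7]#[N+:9][CH2-:2])cc1.CO[CH:4]=[CH2:1]>>COc1ccc([C:7]2=[N:9][CH2:2][C@@H:4](OC)[CH2:1]2)cc1`. The step drawn here, read from left to right, is a 1,3-dipolar cycloaddition of a nitrile ylide to an alkene. Two bonds are new on the product side, C7-C1 and C2-C4, and no connection between atoms is gone. C1-C4 drops to a single bond: it is the double bond of the alkene on the left and a ring bond on the right. The left side holds two molecules. One is the ylide `[CH2-:2][N+:9]#[C:7]c1ccc(OC)cc1`, a chain of C2, N9 and C7: C2 is a methylene end with the formal minus charge, N9 carries the formal plus charge, and a triple bond joins N9 to C7. C7 has no hydrogen and carries a para-methoxyphenyl ring. The other is methyl vinyl ether, `[CH2:1]=[CH:4]OC`: C1 is its methylene end, with two hydrogens, and C4 has one hydrogen and the methoxy oxygen. The new bonds pair the ends crosswise: C7, the aryl-bearing carbon of the ylide, bonds to the unsubstituted alkene end C1, and the ylide's methylene C2 bonds to the methoxy-bearing C4. The right side holds one molecule, `COc1ccc([C:7]2=[N:9][CH2:2][C@@H:4](OC)[CH2:1]2)cc1`, with no formal charges. Its five-membered ring runs C7, N9, C2, C4, C1 and back to C7, with one nitrogen and four carbons. Between C7 and N9 the drawing has a double bond, the one double bond of the ring. C4 is the ring's one stereocentre, and the drawing gives it a single configuration. By reaction energy is meant the difference between the separate, relaxed molecules of the two sides; the geometries come from B3LYP-D3(BJ)/def2-SVP and stay the same at both levels; the energies are electronic, in the gas phase. This step's reaction energy is -67.0 kcal/mol at B3LYP-D3(BJ)/def2-SVP and -62.5 kcal/mol at B3LYP-D3(BJ)/def2-TZVP, a shift of +4.5 kcal/mol. Within the class, over 262 counted steps, the shift has its median at +4.9 kcal/mol; +4.1 kcal/mol to +5.8 kcal/mol holds eight of ten; among those counted, this step lies inside that span. Given a further step of the class, add 4.9 kcal/mol to the value at B3LYP-D3(BJ)/def2-SVP, and the result estimates its reaction energy at B3LYP-D3(BJ)/def2-TZVP, usually to within 0.9 kcal/mol, as far as that span reaches from the median; it is the shift's spread that the margin measures: how near either level comes to the true value is another matter. On this step: -67.0 kcal/mol plus 4.9 kcal/mol gives -62.1 kcal/mol; the value computed at B3LYP-D3(BJ)/def2-TZVP is -62.5 kcal/mol, a gap of 0.4 kcal/mol, inside the margin.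

How often such an estimate holds was counted on some computed cases of the class; for further cases it may hold less often.

B3LYP-D3(BJ)/def2-TZVP puts this step's reaction energy too high: on the same geometries ωB97M-V/def2-TZVP gives -73.8 kcal/mol.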